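Start with the two drawn reactions. The chloro member is `Cl[C:4]1=[CH:7][CH:1]=[CH:9]C1.FC(F)(F)[CH:2]=[O:8]>>FC(F)(F)[C@H:2]1[C@@H:9]2C[C@@:4](Cl)([CH:7]=[CH:1]2)[O:8]1` and the methyl member is `C[C:4]1=[CH:7][CH:1]=[CH:9]C1.FC(F)(F)[CH:2]=[O:8]>>C[C@:4]12C[C@H:9]([CH:1]=[CH:7]1)[C@H:2](C(F)(F)F)[O:8]2`. In both, a five-membered ring diene meets the carbonyl group of an aldehyde that carries a trifluoromethyl group on C2. Two bonds form: C9-C2 is the new carbon-carbon bond and C4-O8 is the new carbon-oxygen bond. The reacting atoms make a ring of six atoms at the transition state, and both members are taken in the endo arrangement. The one thing that changes is the group on C4, chloro in one case and methyl in the other. It sits directly on an atom that gains a bond, the diene end that receives O8. C9 carries only hydrogen in both members.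

What would one say from the structures alone? The forecaster reasoned that the diene would push electron density toward the carbonyl partner. It reasoned that positive character would build on the diene and would peak at C4. A methyl group there was expected to act as a plain donor and to steady that charge. The forecaster thought the chloro group would be mixed, that its lone pair could give something back while its inductive pull would take density from C4. It also argued that placing oxygen and chlorine on one carbon would add a penalty. The forecaster expected the methyl member to have the lower barrier, and it expected a moderate gap since the chlorine lone pair should offset part of the inductive penalty.

For the energies, what follows is electronic energy at ωB97M-V/def2-TZVP on geometries from B3LYP-D3(BJ)/def2-SVP in the gas phase wherever nothing else is named, with each barrier counted from the separated molecules. On the question of which member, the blind forecast that the methyl member would have the lower barrier holds: the barrier in electronic energy above the separated molecules at ωB97M-V/def2-TZVP//B3LYP-D3(BJ)/def2-SVP in the gas phase for the methyl member, 6.8 kcal/mol, is lower than that for the chloro member, 10.3 kcal/mol. The barrier in electronic energy above the separated molecules at ωB97M-V/def2-TZVP//B3LYP-D3(BJ)/def2-SVP in the gas phase of the chloro member lies 3.5 kcal/mol above that of the methyl member. As to the size of that gap, the blind forecast of 2.5 kcal/mol for the gap by which the methyl member would lie below the other, both barriers taken in electronic energy above the separated molecules at ωB97M-V/def2-TZVP//B3LYP-D3(BJ)/def2-SVP in the gas phase, came out 1.0 kcal/mol too small, which counts as a hit.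

Next come the two transition states, starting with the bond at the substituted carbon. In these statements, by bond order is meant the Wiberg bond order in the IAO basis, at B3LYP-D3(BJ)/def2-SVP. In the optimised saddle point, at the transition state of the chloro member, C4-O8 is less advanced than C9-C2. Likewise, C9-C2 is further along than C4-O8 at the transition state of the methyl member. Side by side, the two members are about the same in the C9-C2 distance, the C4-O8 distance, the mean share of their change in bond order that the two forming bonds have made and the synchronicity, all at the transition state.

Where the step ends is the next thing to look at: the reaction energy in electronic energy between the separate, relaxed molecules of the two sides at ωB97M-V/def2-TZVP//B3LYP-D3(BJ)/def2-SVP in the gas phase for the chloro member, -20.1 kcal/mol, is higher than that for the methyl member, -22.4 kcal/mol. At the level of the geometries themselves, the barrier in electronic energy above the separated molecules at B3LYP-D3(BJ)/def2-SVP in the gas phase for the chloro member, 6.1 kcal/mol, is higher than that for the methyl member, 2.8 kcal/mol.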